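Question: for the step `C[CH2:2][CH:3](C)[NH:5][NH:7]N>>C[CH-:3]/[NH+:5]=[N:7]/N.C[CH3:2]`, how high is the barrier at each of the levels applied to the optimised structures, and by how much does each of the other levels differ from the level of the geometry?

Answer. Begin with the reactant `C[CH2:2][CH:3](C)[NH:5][NH:7]N`. C3 is a carbon that carries one hydrogen, a methyl group, the ethyl group that begins at C2, and the nitrogen N5. N5 bears one hydrogen and is bonded to N7. N7 carries H7 and a terminal amino group. C2 is a methylene carbon with a methyl group on its other side.

Now the products. In `C[CH3:2]` C2 holds the former H7, so C2-H7 forms. The link of the ethyl group to the chain, C3-C2, breaks, and N7-H7 breaks as well. What remains is `C[CH-:3]/[NH+:5]=[N:7]/N`, drawn with a negative formal charge on C3, a positive formal charge on N5, and a double bond between N5 and N7. One bond forms and two bonds break in the same step, and one molecule becomes two, ethane being one of them.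

The saddle point and the minima on both sides of it were optimised at B3LYP-D3(BJ)/def2-SVP in the gas phase; each other level is a single point on those structures. Two things are open. How high is the climb to the saddle point at each level? What does each of the other levels do to the value found at the geometry's own level?

A convention comes before any energy: unless something else is named, an energy here is an electronic energy at B3LYP-D3(BJ)/def2-SVP in the gas phase, and a barrier is counted from the minimum at the reactant end of the path.

For the barriers, keeping the structures of the saddle point and of the minima on both sides as B3LYP-D3(BJ)/def2-SVP gave them, the barrier in electronic energy above the minimum at the reactant end of the path in the gas phase is 60.7 kcal/mol at B3LYP-D3(BJ)/def2-SVP, 61.2 kcal/mol at B3LYP/def2-SVP and 67.8 kcal/mol at M06-2X/def2-TZVP.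

The reaction energies are taken in the same order of levels. At the geometry's own level the calculation finds a 15.7 kcal/mol reaction energy in electronic energy between the minima at the two ends of the path at B3LYP-D3(BJ)/def2-SVP in the gas phase. The single points at the next level yield a 13.0 kcal/mol reaction energy in electronic energy between the minima at the two ends of the path at B3LYP/def2-SVP//B3LYP-D3(BJ)/def2-SVP in the gas phase. The third level comes out with a 20.6 kcal/mol reaction energy in electronic energy between the minima at the two ends of the path at M06-2X/def2-TZVP//B3LYP-D3(BJ)/def2-SVP in the gas phase.

Now the shifts of the barrier against the geometry's own level. For the one, going from B3LYP-D3(BJ)/def2-SVP to B3LYP/def2-SVP//B3LYP-D3(BJ)/def2-SVP, in electronic energy in the gas phase, moves the barrier, counted from the minimum at the reactant end of the path, by 0.5 kcal/mol, which counts as about the same. For the other, going from B3LYP-D3(BJ)/def2-SVP to M06-2X/def2-TZVP//B3LYP-D3(BJ)/def2-SVP, in electronic energy in the gas phase, raises the barrier, counted from the minimum at the reactant end of the path, by 7.0 kcal/mol.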